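The bonds to be made and broken can be named from the labels of the reaction as drawn: `COC(=O)[c:2]1c(=O)o[cH:8][cH:1][cH:9]1.C/[CH:3]=[CH:5]/CO>>COC(=O)[C@@:2]12C(=O)O[C@@H:8]([CH:1]=[CH:9]1)[C@H:5](CO)[C@H:3]2C`. The step drawn here, read from left to right, is a Diels-Alder reaction of a 2-pyrone with an alkene. Two bonds form, C2-C3 and C8-C5, and each joins a carbon of the ring to a carbon of the alkene. No bond breaks in the drawing; double and single bonds trade places instead. One reactant is a six-membered unsaturated lactone with a methyl ester group on C2, and its diene runs over C2, C9, C1 and C8. C8 carries the ring oxygen of the lactone and one hydrogen. The other reactant is a four-carbon alcohol whose trans double bond lies between C3 and C5. C3 bears a methyl group, and C5 bears a hydroxymethyl group. In the diene, C2-C9 drops to a single bond and C1-C8 drops to a single bond. C9-C1, drawn single in the lactone, rises to a double bond. C3-C5 drops to a single bond. The single product is a bridged bicyclic lactone with C2 and C8 as bridgeheads. Three two-atom bridges link them: C9 and C1, C3 and C5, and the carbonyl carbon with the ring oxygen. The two new bonds close a six-membered carbocycle. C2 is a quaternary carbon in the product, and C2, C3, C5 and C8 are drawn as stereocentres. For both reaction energies the reactant side's energy is taken off the product side's: a difference between the separate, relaxed molecules of the two sides; energies, geometries and harmonic frequencies alike come from B3LYP-D3(BJ)/def2-SVP, gas phase; in this class two molecules become one. For this step the calculation gives a reaction energy of -28.8 kcal/mol in electronic energy and of -24.0 kcal/mol with zero-point energy: its correction is +4.8 kcal/mol. Every vibration keeps some energy even at absolute zero, its zero-point energy; one molecule made from two has more vibrations than the two had together. Taking every class together, over 22,029 computed steps in which two molecules become one, none larger than 28 non-hydrogen atoms, +4.5 kcal/mol is the median correction, and from +3.4 kcal/mol to +5.6 kcal/mol lie four in five; where no class is known, add 4.5 kcal/mol to the electronic reaction energy and keep a margin of 1.1 kcal/mol. That count is mostly of cycloadditions, though, and a whole class of any kind can lie outside its margin. The 317 steps counted for this class have their median correction at +4.5 kcal/mol, and four in five of the corrections lie between +4.1 kcal/mol and +4.9 kcal/mol; this step's own correction lies inside that range. For a further step of the class: add 4.5 kcal/mol to its electronic reaction energy to obtain the one with zero-point energy; margin 0.4 kcal/mol, that range's farthest reach from its median; both margins are on the correction between the two kinds of energy, neither on the level's own error. On this step, by the count of molecules alone, -28.8 kcal/mol plus 4.5 kcal/mol gives -24.3 kcal/mol, 0.3 kcal/mol from the computed -24.0 kcal/mol: inside the count's margin of 1.1 kcal/mol. The class's rule, worked likewise: -28.8 kcal/mol plus 4.5 kcal/mol gives -24.3 kcal/mol, 0.3 kcal/mol from the computed -24.0 kcal/mol, inside the class's margin of 0.4 kcal/mol; the two estimates are equally close.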